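Which bonds between the labelled atoms have to be made and broken in `O=C[C:5]#[N+:3][S-:6].CC(C)(C)C(=O)[CH:1]=[CH2:8]>>CC(C)(C)C(=O)[C@@H:1]1[C:5](C=O)=[N:3][S:6][CH2:8]1`, and what does each molecule on the two sides look like?

The step drawn here, read from left to right, is a 1,3-dipolar cycloaddition of a nitrile sulfide to an alkene.

C5-C1 and S6-C8 are the two bonds to be made, and neither reactant has a bond that breaks outright. C5-N3, a triple bond on the left, drops to a double bond, and C1-C8, a double bond on the left, drops to a single bond. The nitrile sulfide `O=C[C:5]#[N+:3][S-:6]` links C5, N3 and S6 in a row, with a formal positive charge on N3 and a formal negative charge on S6; C5 carries a formyl group. The alkene `CC(C)(C)C(=O)[CH:1]=[CH2:8]` has a hydrogen and an acyl group on C1, that group being a carbonyl bearing a tert-butyl group, while C8 is a methylene end. The product `CC(C)(C)C(=O)[C@@H:1]1[C:5](C=O)=[N:3][S:6][CH2:8]1` has no formal charge on N3 or S6 and holds a five-membered ring of C1, C5, N3, S6 and C8. C1 is a stereocentre, drawn in one configuration, with the acyl group and a hydrogen on it.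

By reaction energy is meant the difference between the separate, relaxed molecules of the two sides; one set of geometries, optimised at B3LYP-D3(BJ)/def2-SVP, serves both levels; the energies are electronic, in the gas phase. The reaction energy of this step is -50.5 kcal/mol at B3LYP-D3(BJ)/def2-SVP, -47.4 kcal/mol at B3LYP-D3(BJ)/def2-TZVP; that is a shift of +3.1 kcal/mol. For this class (792 counted steps), the median shift is +3.6 kcal/mol, with eight of ten between +2.7 kcal/mol and +4.7 kcal/mol; among those counted, this step lies inside that span. For a further step of this class, the reaction energy at B3LYP-D3(BJ)/def2-TZVP is estimated as the one at B3LYP-D3(BJ)/def2-SVP plus 3.6 kcal/mol, allowing 1.1 kcal/mol, that span's farthest reach from its median; the margin tells how well the one level can stand in for the other in this class, not how accurate either is. Worked on this step, -50.5 kcal/mol plus 3.6 kcal/mol makes -46.9 kcal/mol, where B3LYP-D3(BJ)/def2-TZVP gives -47.4 kcal/mol, a gap of 0.5 kcal/mol, inside the margin. B3LYP-D3(BJ)/def2-TZVP puts this step's reaction energy too high: on the same geometries ωB97M-V/def2-TZVP gives -59.4 kcal/mol.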